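I begin with the groups in the drawing: `[CH:1]#[N+:2][CH2-:5].CC(C)N(C)[C:6]#[N:3]>>CC(C)N(C)[C:6]1=[N:3][CH2:5][N:2]=[CH:1]1`. C6 carries an amino nitrogen with a methyl and an isopropyl group. N3, at the other end of the triple bond, carries no group. C1 bears one hydrogen. C5 is a methylene end with a formal negative charge, and N2, between C1 and C5, holds a formal positive charge. Partner A is `[CH:1]#[N+:2][CH2-:5]`, which bears C1, N2 and C5, and partner B is `CC(C)N(C)[C:6]#[N:3]`, which bears N3 and C6. The step drawn here, read from left to right, is a 1,3-dipolar cycloaddition of a nitrile ylide to a nitrile.

Now the bonds. C1-C6 forms and C5-N3 forms, so a ring closes. The product ring has five members. C6-N3 is drawn as a double bond there, and so is C1-N2. Three questions stand open for me. Does one new bond come first? Which partner gives up electrons? What does it cost to bend each partner into shape?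

I go to the saddle point. There I find lengths of 2.38 Å for C1-C6 and 2.28 Å for C5-N3 at the transition state. For the finished ring I note C1-C6 at 1.50 Å at the product end of the path and C5-N3 at 1.44 Å. Next I want bond orders. By bond order is meant the Wiberg bond order in the IAO basis, by charge the IAO charge, at B3LYP-D3(BJ)/def2-SVP. At the saddle point I read a bond order of 0.24 for C1-C6 at the transition state and a bond order of 0.23 for C5-N3. How far has each come? C1-C6 stands at 23% of its change in bond order, and C5-N3 stands at 21% of its change in bond order. Does one bond run ahead? C1-C6 and C5-N3 are about equally far along at the transition state. Along the path C5-N3 and C1-C6 change together, and the path runs in one stage. Where on the path does this point lie? The two forming bonds have made 22% of their change in bond order on average at the transition state, and this is an early transition state.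

Now the electrons. Partner A has given up 0.13 e of charge at the transition state, and partner B has taken up 0.13 e of charge at the transition state.

How high is the climb? What follows is electronic energy at ωB97X-D/def2-TZVP on geometries from B3LYP-D3(BJ)/def2-SVP in the gas phase wherever nothing else is named, with each barrier counted from the separated molecules. I arrive at an 11.3 kcal/mol barrier in electronic energy above the separated molecules at ωB97X-D/def2-TZVP//B3LYP-D3(BJ)/def2-SVP in the gas phase. What does the bending cost? The electronic distortion energy of partner B at B3LYP-D3(BJ)/def2-SVP in the gas phase, 9.0 kcal/mol, is smaller than that of partner A, 11.7 kcal/mol. Set against this comes an electronic interaction energy of -14.0 kcal/mol between the two distorted partners at the transition state at B3LYP-D3(BJ)/def2-SVP in the gas phase. Where does the step end? The calculation gives a reaction energy in electronic energy between the separate, relaxed molecules of the two sides at ωB97X-D/def2-TZVP//B3LYP-D3(BJ)/def2-SVP in the gas phase that comes to -70.0 kcal/mol.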